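Two bonds have to be made in `C[N+:4](=[CH2:2])[N-:5]C(=O)C(F)(F)F.C[C:9]#[C:7]C(F)F>>C[N:4]1[CH2:2][C:9](C)=[C:7](C(F)F)[N:5]1C(=O)C(F)(F)F`: C2-C9 and N5-C7. No bond is drawn as breaking outright. C2 is a methylene carbon double-bonded to N4, which carries a positive charge and a methyl group. N5, bonded to N4, carries a negative charge and the trifluoroacetyl group. On the other partner, C9 bears a methyl group and C7 a difluoromethyl group. As drawn, from left to right, this step is a 1,3-dipolar cycloaddition of an azomethine imine to an alkyne. C2-N4 drops to a single bond, and the triple bond C9-C7 becomes a double bond. The new ring holds five atoms, N4, C2, C9, C7 and N5, and N4 and N5 stay bonded to each other.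

How high is the barrier on the way to that ring, and how far does its value differ from one level of theory to another? What reaction energy goes with it at each level? The saddle point and the minima on both sides were optimised at B3LYP-D3(BJ)/def2-SVP, and each other level is a single point on those geometries. What follows is electronic energy at B3LYP-D3(BJ)/def2-SVP in the gas phase, with each barrier counted from the complex of the two partners, wherever nothing else is named. On the geometries optimised at B3LYP-D3(BJ)/def2-SVP, the saddle point's and those of the minima on both sides, the barrier in electronic energy above the complex of the two partners in the gas phase comes to 10.3 kcal/mol at B3LYP-D3(BJ)/def2-SVP, 11.4 kcal/mol at B3LYP-D3(BJ)/def2-TZVP, 13.2 kcal/mol at M06-2X/6-311+G(d,p), 13.7 kcal/mol at M06-2X/def2-TZVP, 8.5 kcal/mol at PBE0-D3(BJ)/def2-SVP and 12.5 kcal/mol at ωB97X-D/6-311+G(d,p).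

Now the other end of the path, the ring. For the step as drawn, the geometry's own level delivers a -61.0 kcal/mol reaction energy at B3LYP-D3(BJ)/def2-SVP in the gas phase, in electronic energy, between the minima at the two ends of the path. The next single point yields a -53.9 kcal/mol reaction energy at B3LYP-D3(BJ)/def2-TZVP//B3LYP-D3(BJ)/def2-SVP in the gas phase, in electronic energy, between the minima at the two ends of the path. Two other single points yield a -59.6 kcal/mol reaction energy at M06-2X/6-311+G(d,p)//B3LYP-D3(BJ)/def2-SVP in the gas phase, in electronic energy, between the minima at the two ends of the path and a -58.6 kcal/mol reaction energy at M06-2X/def2-TZVP//B3LYP-D3(BJ)/def2-SVP in the gas phase, in electronic energy, between the minima at the two ends of the path. The remaining two yield a -71.4 kcal/mol reaction energy at PBE0-D3(BJ)/def2-SVP//B3LYP-D3(BJ)/def2-SVP in the gas phase, in electronic energy, between the minima at the two ends of the path and a -62.4 kcal/mol reaction energy at ωB97X-D/6-311+G(d,p)//B3LYP-D3(BJ)/def2-SVP in the gas phase, in electronic energy, between the minima at the two ends of the path.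

How far does the barrier at each single point stand from the barrier at the geometry's own level? From B3LYP-D3(BJ)/def2-SVP to M06-2X/6-311+G(d,p)//B3LYP-D3(BJ)/def2-SVP the barrier, counted from the complex of the two partners, rises by 2.9 kcal/mol; both barriers are in electronic energy in the gas phase. Next, from B3LYP-D3(BJ)/def2-SVP to M06-2X/def2-TZVP//B3LYP-D3(BJ)/def2-SVP the barrier, counted from the complex of the two partners, rises by 3.4 kcal/mol; both barriers are in electronic energy in the gas phase. Then, from B3LYP-D3(BJ)/def2-SVP to PBE0-D3(BJ)/def2-SVP//B3LYP-D3(BJ)/def2-SVP the barrier, counted from the complex of the two partners, falls by 1.8 kcal/mol; both barriers are in electronic energy in the gas phase. Finally, from B3LYP-D3(BJ)/def2-SVP to ωB97X-D/6-311+G(d,p)//B3LYP-D3(BJ)/def2-SVP the barrier, counted from the complex of the two partners, rises by 2.2 kcal/mol; both barriers are in electronic energy in the gas phase.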